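How far apart do the two carbons of the new bond stand at the transition state of this step? The reaction is drawn as `c1ccc(cc1)-c1c(-c2nnc(n2N)S)sc(N(C(=O)C)C[CH:1]=[CH2:5])[c:7]1>>C(=O)(C)N1c2[c:7](c(c(s2)-c2n(c(S)nn2)N)-c2ccccc2)[C@@H:1]([CH2:5])C1`. The change drawn is an attack of an aryl radical on an allyl group that makes a five-membered ring. The radical centre of the reactant is C7, a carbon of the thiophene ring. One neighbour of C7 in that ring bears a phenyl group. The other neighbour bears a nitrogen atom, which also carries an acetyl group and the allyl group. The thiophene ring holds a triazole ring as well, with an amino and a thiol substituent, on the carbon next to sulfur that also adjoins the phenyl-bearing carbon. In the allyl group, a methylene links the nitrogen to C1, and C1 is double-bonded to the terminal carbon C5. The drawing shows C1-C7 as a new bond, and C5-C1 drops to a single bond. In the product, C5 is a methylene radical attached to C1. The new ring contains the nitrogen and has five members.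

What distance separates C1 and C7 in the transition structure, and how much has C5-C1 stretched there? The optimised structure has C1-C7 at 2.32 Å in the transition state and a C5-C1 distance of 1.34 Å at the saddle point. For comparison, the alkene unit has a C5-C1 separation of 1.32 Å at the start of the path, and the product has C5-C1 measuring 1.49 Å at the path's product end. The new bond in the product comes to a C1-C7 distance of 1.52 Å at the product end of the path.

How high does the barrier lie, and where does the step finish? For the energies, gas-phase free energy (low modes treated after Grimme, 1 atm and 298 K) is meant, measured from the minimum at the start of the path. Both energies and geometries are those of a neural network potential named OrbMol v2. The calculation gives a barrier that comes to 5.3 kcal/mol. Ring closure comes with a reaction energy of -30.0 kcal/mol between the path's two minima. The barrier belongs to a single starting conformer. The potential was trained to match ωB97M-V/def2-TZVPD.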